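Read `CCC[C@H:8]([C:4]#[CH:5])[O:3][S:9]C>>CCC[CH:8]=[C:4]=[CH:5][S@@:9](C)=[O:3]` for the two bonds that have to change: C5-S9 forms and C8-O3 breaks, which moves S9 from the carbon chain's oxygen end onto the alkyne's end carbon, C5, and leaves O3 attached to S9 alone. The starting molecule is a terminal alkyne. C5 carries one hydrogen and no other group, and it is triple-bonded to C4. C4 is joined to C8, a stereocentre as drawn, which bears one hydrogen, a propyl group and O3. O3 is joined by a single bond to S9, and S9 bears a methyl group. At the transition state the reacting atoms C5, C4, C8, O3 and S9 form a ring of five atoms. The product is an allene: C4-C8 rises to a double bond, and the triple bond C5-C4 becomes a double bond. O3-S9 rises to a double bond, and S9, now a stereocentre as drawn, sits on C5.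

A card (the numbers of one class's reactions, counted together) of this reaction's class rests on 35 reactions that we have computed ourselves; each is, as drawn, a [2,3]-sigmatropic rearrangement of a propargylic sulfenate to an allenyl sulfoxide; all of them start from a propargylic methanesulfenate with a group on the alkyne's end carbon or the carbon that bears oxygen, or a propargylic sulfenate with a group on the alkyne's end carbon and a CH2 group on sulfur. Measured from the minimum at the reactant end of the path, every barrier here is an electronic energy at ωB97M-V/def2-TZVP//B3LYP-D3(BJ)/def2-SVP in the gas phase. From 15.6 kcal/mol to 23.9 kcal/mol run the middle eight tenths of the card's barriers; the median of all is 22.0 kcal/mol. For a member left out, the estimate by the others' median lies 1.9 kcal/mol from its calculated barrier on the mean; it comes within two kcal/mol for 74% of the members. The card's estimate for this reaction, made without it, comes to 22.1 kcal/mol. The barrier that the calculation finds for this reaction is 21.1 kcal/mol. This reaction's barrier falls inside the span of eight of ten of the card's barriers. 1.0 kcal/mol too high: so the estimate came out, a miss smaller than the card's mean error of 1.9 kcal/mol. At the saddle point, for C5-S9 the card's middle eight tenths run from 2.08 Å to 2.57 Å, the card's estimate is 2.31 Å, the calculated length 2.36 Å; for C8-O3 the card's middle eight tenths run from 1.77 Å to 1.97 Å, the card's estimate is 1.93 Å, the calculated length 1.90 Å.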